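`C[C:7](C)=[N+:3]=[N-:8].CC(C)N(C)[C:5]#[N:9]`

Two bonds have to be made, C7-C5 and N8-N9, and none has to break outright: `C[C:7](C)=[N+:3]=[N-:8].CC(C)N(C)[C:5]#[N:9]>>CC(C)N(C)[C:5]1=[N:9][N:8]=[N:3][C:7]1(C)C`. The step drawn here, read from left to right, is a 1,3-dipolar cycloaddition of a diazo compound to a cyano group.

Let us read the left side slowly. C7 carries two methyl groups and a double bond to N3. N3 bears the formal positive charge and is double-bonded in turn to N8, which bears the formal negative charge and has N3 as its one neighbour. In the other partner, C5 is the carbon of the cyano group, triple-bonded to N9, and its remaining bond goes to a nitrogen that holds a methyl group and an isopropyl group. N9 has C5 as its one neighbour. So the two ends of the diazo unit, C7 and N8, are paired with the two ends of the cyano group, C5 and N9.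

Now the right side. C7, N3, N8, N9 and C5 stand in a five-membered ring. C7-N3 drops to a single bond. C5-N9 is drawn as a triple bond on the left and as a double bond on the right. No atom leaves either partner: everything on the left ends up in the one molecule on the right.

The drawings give us that much. For the path itself we need the calculation, and we fix our terms now. Unless something else is named, an energy here is an electronic energy at B3LYP-D3(BJ)/def2-SVP in the gas phase and a barrier is counted from the complex of the two partners. By bond order is meant the Wiberg bond order in the IAO basis, by charge the IAO charge.

Our eyes go to C7 and C5 on one side of the board and to N8 and N9 on the other. In the calculation, 24% of the way along the stretch of the path in which the bonds change, the electronic energy at B3LYP-D3(BJ)/def2-SVP in the gas phase lies 23.3 kcal/mol above the complex of the two partners; C7-C5 measures 2.36 Å (bond order 0.18), N8-N9 measures 2.40 Å (0.12).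

Where does the transition state lie on this stretch? The transition state comes at 40% of the stretch of the path in which the bonds change.

How high is that saddle point? We find a 25.9 kcal/mol barrier at B3LYP-D3(BJ)/def2-SVP in the gas phase, in electronic energy, above the complex of the two partners. Right beside it stands a 26.9 kcal/mol barrier at ωB97M-V/def2-TZVP//B3LYP-D3(BJ)/def2-SVP in the gas phase, in electronic energy, above the complex of the two partners.

Is the transition state early or late? Early or late is judged here by the bond orders: on average the two forming bonds have come 31% of their way at the transition state (early under 40%, late over 60%), which makes it early; the place on the way, in per cent of the stretch, is a second measure.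

The path has a single stage.

We move on past the transition state. The labels to read again are C7-C5 and N8-N9. 75% of the way along the stretch of the path in which the bonds change, the electronic energy at B3LYP-D3(BJ)/def2-SVP in the gas phase lies 8.6 kcal/mol above the complex of the two partners; C7-C5 measures 1.69 Å (bond order 0.84), N8-N9 measures 1.86 Å (0.72). From the point at 75% of that stretch the energy has 24.2 kcal/mol yet to fall to the minimum at the product end of the path. The calculation gives a reaction energy of -15.6 kcal/mol at B3LYP-D3(BJ)/def2-SVP in the gas phase, in electronic energy, between the minima at the two ends of the path.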